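`C[Se@:7](=[O:8])[C@:2](C)(c1ccccc1)[CH3:4]`

Two bonds have to break and one has to form: H4-C4 and C2-Se7 break, and H4-O8 forms. The reaction as drawn is `C[Se@:7](=[O:8])[C@:2](C)(c1ccccc1)[CH3:4]>>C[Se:7][OH:8].C[C:2](c1ccccc1)=[CH2:4]`. The step drawn here, read from left to right, is a selenoxide syn elimination.

The reactant `C[Se@](=O)C(C)(C)c1ccccc1` has a selenium atom, Se7, that carries a methyl group, the oxygen O8 through a double bond, and the carbon C2. C2 has four groups on it: the selenium, a phenyl ring, a methyl group, and the methyl group whose carbon is C4. H4 is one of the three hydrogens on C4. Two products stand on the right. In `C[Se:7][OH:8]` the selenium keeps its methyl group and holds O8 through a single bond, and O8 carries the former H4. In `[CH2:4]=[C:2](C)c1ccccc1` C2 keeps the phenyl ring and its other methyl group, and C4-C2 rises to a double bond. So a hydrogen has to travel from carbon to oxygen, and the selenium has to part from C2. Both products come from the one reactant molecule, and O8 and C4 are linked through Se7 and C2.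

For the numbers that come next, the level is B3LYP-D3(BJ)/def2-SVP in the gas phase and the energies are given in electronic energy, unless something else is named; a barrier is counted from the minimum at the reactant end of the path. For the bonds, the bond orders are of Wiberg's kind, in the IAO basis.

Look at H4 and at C2-Se7: at 3% of the stretch of the path in which the bonds change the electronic energy at B3LYP-D3(BJ)/def2-SVP in the gas phase is 3.4 kcal/mol above the minimum at the reactant end of the path, with H4-O8 at 2.03 Å (bond order 0.05), H4-C4 at 1.11 Å (0.90), C2-Se7 at 2.22 Å (0.69).

How high does the climb go? The calculation finds a barrier in electronic energy above the minimum at the reactant end of the path at B3LYP-D3(BJ)/def2-SVP in the gas phase that comes to 13.6 kcal/mol. Right beside it stands a barrier in electronic energy above the minimum at the reactant end of the path at ωB97M-V/def2-TZVP//B3LYP-D3(BJ)/def2-SVP in the gas phase that comes to 23.3 kcal/mol.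

Where on the path does the transition state lie? The transition state comes at 62% of the stretch of the path in which the bonds change. How far have the bond changes come there? Judged by how far the bond changes have come at the transition state, 46% on average (under 40% early, over 60% late), the transition state is central; the per cent of the stretch says where it lies on the way, which is another measure. Along the path the bonds change in one stage.

Do H4-C4 and H4-O8, the two bonds at H4, change together or one after the other? Along the path H4-C4 and H4-O8 change together. At the transition state, which of these two has come further? At the transition state, H4-C4 and H4-O8 are about equally far along. At what point of the stretch does each of them make half of its change? H4-O8 reaches half of its change at 64% of the stretch of the path in which the bonds change, and H4-C4 reaches half of its change at 64% of that stretch. And C2-Se7? C2-Se7 reaches half of its change at 59% of that stretch.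

On the other side of the barrier, look again at H4 and at C2-Se7: at 97% of the stretch of the path in which the bonds change the electronic energy at B3LYP-D3(BJ)/def2-SVP in the gas phase is 1.5 kcal/mol below the minimum at the reactant end of the path, with H4-O8 at 0.99 Å (bond order 0.79), H4-C4 at 1.86 Å (0.08), C2-Se7 at 2.87 Å (0.07).

At 97% of that stretch the path is not yet at its end: the energy there lies 6.6 kcal/mol above the minimum at the product end of the path. The calculation gives a reaction energy of -8.1 kcal/mol in electronic energy between the minima at the two ends of the path at B3LYP-D3(BJ)/def2-SVP in the gas phase.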